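What can be read off the drawn structures? In the reactant `N[C:7](=O)[CH2:8]/[N:6]=[N:3]/O`, C7 is a carbonyl carbon that bears an amino group and is bonded to the methylene carbon C8. C8 is bonded to N6, N6 is doubly bonded to N3, and N3 bears a hydroxyl group. In the product `N[C:7](=O)[N:3](O)[N:6]=[CH2:8]`, the same carbonyl carbon sits on N3, next to the hydroxyl group, and C8 is a terminal methylene carbon doubly bonded to N6.

Which bonds have to change? C7-N3 forms and C8-C7 breaks. In the drawing C8-N6 rises to a double bond and N3-N6 drops to a single bond. The four atoms C7, C8, N6 and N3 make up a ring of four atoms at the transition state, so the carbamoyl group is handed from carbon to nitrogen within one molecule.

What would one expect from the structures alone? The forecaster reasoned that the lone pair on N3 would add to the carbonyl carbon much as a nucleophile adds to a carbonyl group. It reasoned that this attack should be the more developed change at the saddle point, and that the carbon-carbon bond would give way only once the emerging double bond to N6 could take up the charge on C8. The forecaster expected a forming bond that is fairly short and a breaking bond that is clearly stretched. The forecaster thought that the four-membered arrangement and the loss of a carbon-carbon bond should be costly, so it expected a high barrier.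

How long are the two bonds at the saddle point? The calculation gives C7-N3 at 2.00 Å and C8-C7 at 2.32 Å at the transition state. On the forming bond: the forecast of 1.85 Å for C7-N3 came out 0.15 Å too short, which counts as a hit. On the breaking bond: the forecast of 2.05 Å for C8-C7 came out 0.27 Å too short.

How far has each bond come? A word on the terms: by bond order is meant the Wiberg bond order in the IAO basis, by charge the IAO charge, at B3LYP-D3(BJ)/def2-SVP on the data set's geometries. The calculation gives a C7-N3 bond order of 0.38 at the transition state and a C8-C7 bond order of 0.32. As shares of the whole change: C7-N3 has made 37% of its change in bond order, and C8-C7 has made 67% of its change in bond order. On the two changing bonds: the blind forecast that C7-N3 would be further along than C8-C7 at the transition state does not hold: at the transition state, C8-C7 is further along than C7-N3.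

What of the two bonds that only shift in bond order? The calculation gives a C8-N6 bond order of 1.38 at the transition state and an N3-N6 bond order of 1.53.

Where does charge sit on the atoms that trade partners? The calculation gives a charge of 0.42 e on C7, a charge of -0.26 e on C8 and a charge of 0.06 e on N3.

Which side does the saddle point look like? On average, the two forming and breaking bonds have made 52% of their change in bond order on average, and the saddle point is central.

How high is the barrier? For the energies, the level is B3LYP-D3/TZVP in the gas phase and the energies are given in electronic energy, unless something else is named; a barrier is counted from the reactant as the data set optimised it on its own. The energies are the RGD1 data set's own, at B3LYP-D3/TZVP; the set assigned the saddle point to this reaction with a trained classifier and reports no path followed from it at a DFT level; bond orders and charges are ours, at B3LYP-D3(BJ)/def2-SVP on the data set's geometries. The calculation gives a 74.3 kcal/mol barrier in electronic energy at B3LYP-D3/TZVP in the gas phase (above the reactant as the data set optimised it on its own). On the height: the blind forecast of 42.0 kcal/mol for the barrier in electronic energy at B3LYP-D3/TZVP in the gas phase (above the reactant as the data set optimised it on its own) came out 32.3 kcal/mol too low.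

How do the two sides compare? The calculation gives a 7.3 kcal/mol reaction energy in electronic energy at B3LYP-D3/TZVP in the gas phase (between the molecules of the two sides, each as the data set optimised it on its own). For the way back it gives a 67.1 kcal/mol reverse barrier in electronic energy at B3LYP-D3/TZVP in the gas phase (above the product as the data set optimised it on its own).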